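`CC(=O)/[CH:6]=[N+:5](/C)[O-:3].c1ccc(C[C:9]#[CH:4])nc1>>CC(=O)[C@@H:6]1[N:5](C)[O:3][CH:4]=[C:9]1Cc1ccccn1`

`CC(=O)/[CH:6]=[N+:5](/C)[O-:3].COC(=O)CC[C:9]#[CH:4]>>COC(=O)CC[C:9]1=[CH:4][O:3][N:5](C)[C@@H:6]1C(C)=O`

The pair shown is made of two reactions of a single class: each time, from left to right as drawn, a 1,3-dipolar cycloaddition of a nitrone to an alkyne.

The single change between the two structures is one group: the 2-pyridyl member carries a 2-pyridyl group where the (methoxycarbonyl)methyl member carries a (methoxycarbonyl)methyl group. On the left-hand side of each reaction stand two separate molecules. One is the same nitrone in both members: C6 is double-bonded to N5, N5 holds O3 and a methyl group, and C6 holds an acetyl group. N5 is drawn with a positive formal charge and O3 with a negative one. The other molecule is a terminal alkyne, with the triple bond C9-C4, a hydrogen on C4 and a methylene carbon on C9. On the right-hand side stands one molecule, with a ring of five atoms: O3, N5, C6, C9 and C4. Two bonds are new there, C6-C9 and O3-C4. C6-N5 drops to a single bond, C9-C4 drops to a double bond, and the formal charges on N5 and O3 are gone. The changed group is bonded to the methylene carbon, and that carbon to C9, in the alkyne and in the ring product alike. On each side, then, the group stands one atom removed from C9.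

Right-hand side less left-hand side, taken between the separate, relaxed molecules of the two sides: that is either member's reaction energy; lower means more negative or less positive, and a lower member is named only where the two differ by more than 1.0 kcal/mol; the reaction energies compared are electronic ones, for the gas phase; the four numbers rest on the structures optimised at B3LYP-D3(BJ)/def2-SVP.

For the reaction energy at B3LYP-D3(BJ)/def2-SVP the calculation returns -48.3 kcal/mol for the 2-pyridyl member and -49.9 kcal/mol for the (methoxycarbonyl)methyl member, so that the (methoxycarbonyl)methyl member lies 1.6 kcal/mol lower.

The 2-pyridyl member's reaction energy at B3LYP-D3(BJ)/def2-TZVP amounts to -40.6 kcal/mol, the (methoxycarbonyl)methyl member's to -41.3 kcal/mol; the two differ by 0.7 kcal/mol: too close to call.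

The difference, the (methoxycarbonyl)methyl member's reaction energy less the 2-pyridyl member's, is what a formal exchange would cost or give: the (methoxycarbonyl)methyl member's reaction forwards together with the 2-pyridyl member's backwards.

From B3LYP-D3(BJ)/def2-SVP to B3LYP-D3(BJ)/def2-TZVP, +7.7 kcal/mol is the shift of the 2-pyridyl member's reaction energy and +8.6 kcal/mol that of the (methoxycarbonyl)methyl member's; that takes the difference from -1.6 kcal/mol to -0.7 kcal/mol: a change of 0.9 kcal/mol.

The count for this class covers 482 pairs built from 461 reactions: the median shift of a reaction energy is 7.5 kcal/mol in size, the median change of a difference 0.6 kcal/mol; eight in ten differences change by 1.1 kcal/mol or less; ranking is possible at B3LYP-D3(BJ)/def2-SVP for 315 pairs: at B3LYP-D3(BJ)/def2-TZVP the ranking comes out the same in 285, opposite in none, too close to call in 30; the pairs counted for the class include this pair.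

If a pair is a new one of this class, the difference at B3LYP-D3(BJ)/def2-TZVP can be put equal to the one at B3LYP-D3(BJ)/def2-SVP, a rule that is off by 1.1 kcal/mol or less eight times out of ten; the ranking is kept in 285 of 315 ranked pairs; for a single reaction energy the median shift is 7.5 kcal/mol: at least twice a difference's 0.6 kcal/mol; whether either level is right in itself, these counts do not say.

Carried over unchanged, this pair's difference would be off by 0.9 kcal/mol, within the 1.1 kcal/mol allowed; and a ranking is possible at B3LYP-D3(BJ)/def2-SVP (the (methoxycarbonyl)methyl member lower) but not at B3LYP-D3(BJ)/def2-TZVP.

How often such an estimate holds was counted on some computed cases of the class; for further cases it may hold less often.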